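The forecaster thought of an intramolecular acyl shift as soon as it saw the two structures. Before going through its reasoning I want the structures straight for myself. The reactant is `C/[C:1](=[N:4]/O)[O:7][CH:8]=O` and the product is `C[C:1]([N:4](O)[CH:8]=O)=[O:7]`. In the reactant the formyl carbon C8 hangs on O7, and O7 hangs on C1, which is drawn with a double bond to N4. In the product C8 sits on N4, and C1 is drawn with a double bond to O7. Between the two pictures N4-C8 forms and C8-O7 breaks. C1-O7 rises to a double bond, and N4-C1 drops to a single bond. The four reacting atoms C1, N4, C8 and O7 make up a four-membered ring at the saddle point.

Now the forecast. The forecaster reasoned that the nitrogen lone pair would add to the formyl carbon while the bond from that carbon to oxygen stretches. It reasoned that the hydroxyl group on nitrogen should weaken the nitrogen as a nucleophile. The forecaster argued that closing so small a ring would force awkward angles at nitrogen and carbon. It thought the imidate oxygen would have to give up its conjugation while the new carbonyl group could offer nothing yet. The forecaster concluded that the shift should be costly despite a product it judged more stable than the reactant. On the look of the transition state, the forecaster reasoned that the stable product would pull the saddle point toward the reactant side, but that the small ring and the build-up of tetrahedral character at the formyl carbon should hold it near the middle. The forecaster guessed a central transition state with roughly balanced bond orders. It expected the forming bond to nitrogen to be somewhat shorter than the breaking bond to oxygen.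

Next, geometry at the saddle point. The calculation gives lengths of 2.33 Å for N4-C8 and 2.08 Å for C8-O7 at the transition state. A note on definitions before anything electronic: the bond orders are of Wiberg's kind, in the IAO basis and the charges are IAO charges, at B3LYP-D3(BJ)/def2-SVP on the data set's geometries. By that measure the calculation gives N4-C8 with a bond order of 0.17 at the transition state and C8-O7 with a bond order of 0.26. The two ring bonds that stay in place come out as C1-O7 with a bond order of 1.25 and N4-C1 with a bond order of 1.35. On how far each changing bond has come: N4-C8 stands at 14% of its change in bond order, and C8-O7 stands at 78% of its change in bond order. The calculation also finds that on average the two forming and breaking bonds stand at 46% of their change in bond order. The charges in the ring are worth writing down: the calculation gives a charge of 0.36 e on C8, a charge of -0.54 e on O7 and a charge of -0.17 e on N4.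

Then the energies, and the convention for them: the level is B3LYP-D3/TZVP in the gas phase and the energies are given in electronic energy, unless something else is named; a barrier is counted from the reactant as the data set optimised it on its own. The energies are the RGD1 data set's own, at B3LYP-D3/TZVP; the set assigned the saddle point to this reaction with a trained classifier and reports no path followed from it at a DFT level; bond orders and charges are ours, at B3LYP-D3(BJ)/def2-SVP on the data set's geometries. The calculation gives a 49.0 kcal/mol barrier in electronic energy at B3LYP-D3/TZVP in the gas phase (above the reactant as the data set optimised it on its own). For the balance between the two sides the calculation gives a reaction energy of -13.6 kcal/mol in electronic energy at B3LYP-D3/TZVP in the gas phase (between the molecules of the two sides, each as the data set optimised it on its own). For the way back the calculation gives a reverse barrier of 62.6 kcal/mol in electronic energy at B3LYP-D3/TZVP in the gas phase (above the product as the data set optimised it on its own).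

Verdicts, item by item. On the height of the barrier: the blind forecast of 36.0 kcal/mol for the barrier in electronic energy at B3LYP-D3/TZVP in the gas phase (above the reactant as the data set optimised it on its own) came out 13.0 kcal/mol too low. On the bond to nitrogen: the blind forecast of 1.85 Å for N4-C8 at the transition state came out 0.48 Å too short. On the bond to oxygen: the forecast of 1.95 Å for C8-O7 came out 0.13 Å too short, which counts as a hit. On the position of the saddle point: the blind forecast that the transition state would be central holds: the saddle point is central.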